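`COC(=O)[C:3](C(=O)OC)=[S+:7][O-:1].CC(=O)[C:2]#[CH:9]`

Let us put the ring of five atoms on the board, the one in which the bonds change: C3, S7, O1, C2 and C9. The step that holds it, as drawn, is `COC(=O)[C:3](C(=O)OC)=[S+:7][O-:1].CC(=O)[C:2]#[CH:9]>>COC(=O)[C:3]1(C(=O)OC)[S:7][O:1][C:2](C(C)=O)=[CH:9]1`.

The step drawn here, read from left to right, is a 1,3-dipolar cycloaddition of a sulfine (a thiocarbonyl oxide) to an alkyne.

Let us read the left side slowly. C3 carries two ester groups and a double bond to S7. S7 carries O1, with a formal plus charge on S7 and a formal minus charge on O1. In the other partner, C2 carries the acetyl group and C9 carries one hydrogen, and C9-C2 is a triple bond. Now the right side. C3-C9 is a new bond and O1-C2 is a new bond, so a ring closes. C3-S7 drops to a single bond. C9-C2 is drawn double in the product.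

That gives us one saddle point between these two sides, and several questions about its height. From where do we count the climb? What becomes of the number when we keep the structures and change the level? And what do the solvent models do to it?

We need a convention before anything else: here the level is ωB97M-V/def2-TZVP//B3LYP-D3(BJ)/def2-SVP in the gas phase, energies are told in electronic energy and a barrier is measured from the separated molecules, save where something else is named. On that footing, the calculation finds a barrier of 19.8 kcal/mol in electronic energy above the separated molecules at ωB97M-V/def2-TZVP//B3LYP-D3(BJ)/def2-SVP in the gas phase.

Now the zero. The two partners also form a complex, and that complex offers a starting point of its own. From there we have a barrier of 25.4 kcal/mol in electronic energy above the complex of the two partners at ωB97M-V/def2-TZVP//B3LYP-D3(BJ)/def2-SVP in the gas phase. How far apart do the two zeros lie at the level of the geometries? Counted from the complex of the two partners the barrier in electronic energy at B3LYP-D3(BJ)/def2-SVP in the gas phase is 9.3 kcal/mol higher than counted from the separated molecules. One caution: in a basis of this size each partner borrows the other's basis functions once the two are close, which lowers the complex and the transition state by a few kcal/mol against the separated molecules (basis-set superposition).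

Now we turn to the second question, and we leave every structure as it stands. Side by side, the barrier in electronic energy above the separated molecules in the gas phase, always with the saddle point and the minima on both sides as optimised at B3LYP-D3(BJ)/def2-SVP, comes to 7.5 kcal/mol at B3LYP-D3(BJ)/def2-SVP, 16.5 kcal/mol at B3LYP-D3(BJ)/def2-TZVP, 6.8 kcal/mol at PBE0-D3(BJ)/def2-SVP, 22.5 kcal/mol at ωB97X-D/def2-TZVP and 19.8 kcal/mol at ωB97M-V/def2-TZVP.

Let us take the shifts one at a time. Going from B3LYP-D3(BJ)/def2-SVP to B3LYP-D3(BJ)/def2-TZVP//B3LYP-D3(BJ)/def2-SVP, in electronic energy in the gas phase, raises the barrier, counted from the separated molecules, by 9.0 kcal/mol. Next on the board, going from B3LYP-D3(BJ)/def2-SVP to ωB97X-D/def2-TZVP//B3LYP-D3(BJ)/def2-SVP, in electronic energy in the gas phase, raises the barrier, counted from the separated molecules, by 15.0 kcal/mol. And then, going from B3LYP-D3(BJ)/def2-SVP to PBE0-D3(BJ)/def2-SVP//B3LYP-D3(BJ)/def2-SVP, in electronic energy in the gas phase, moves the barrier, counted from the separated molecules, by 0.7 kcal/mol: the two values count as about the same.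

The solvent models come at the end, two models for each of two solvents. At B3LYP-D3(BJ)/def2-SVP, in electronic energy, a conductor-like polarizable continuum model of toluene in place of the gas phase raises the barrier, counted from the separated molecules, by 1.5 kcal/mol. Beside it we write that at B3LYP-D3(BJ)/def2-SVP, in electronic energy, the SMD (solvation model based on density) continuum model of toluene in place of the gas phase raises the barrier, counted from the separated molecules, by 1.8 kcal/mol. Our third line says that at B3LYP-D3(BJ)/def2-SVP, in electronic energy, a conductor-like polarizable continuum model of acetonitrile in place of the gas phase raises the barrier, counted from the separated molecules, by 2.6 kcal/mol. Our fourth line says that at B3LYP-D3(BJ)/def2-SVP, in electronic energy, the SMD (solvation model based on density) continuum model of acetonitrile in place of the gas phase raises the barrier, counted from the separated molecules, by 2.3 kcal/mol.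

Where does the step lead? It ends at the ring `COC(=O)[C:3]1(C(=O)OC)[CH:9]=[C:2](C(C)=O)[O:1][S:7]1`, with C3 still carrying both ester groups.

The step has a reaction energy of -59.1 kcal/mol in electronic energy between the minima at the two ends of the path at B3LYP-D3(BJ)/def2-SVP in the gas phase.

The calculation also has a reaction energy of -51.7 kcal/mol in electronic energy between the minima at the two ends of the path at ωB97M-V/def2-TZVP//B3LYP-D3(BJ)/def2-SVP in the gas phase.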